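Student: People quote a barrier for this step, but which number is "the barrier"?

Tutor: Let us begin with the bonds to be made and broken, which can be read from the step as drawn, `C[Si](C)(C)/[CH:4]=[CH:5]/[C:3](C)=[CH2:2].N#C[C:7]#[CH:8]>>C[Si](C)(C)[C@@H:4]1[CH:5]=[C:3](C)[CH2:2][C:7](C#N)=[CH:8]1`. C2-C7 and C4-C8 are the new bonds, and no bond breaks. C2-C3 drops to a single bond, C5-C4 drops to a single bond, and C3-C5 rises to a double bond. C7-C8, a triple bond in `C#CC#N`, is a double bond in `CC1=C[C@@H]([Si](C)(C)C)C=C(C#N)C1`. The product holds a ring of six atoms.

The step drawn here, read from left to right, is a Diels-Alder reaction with an alkyne as the dienophile.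

So there is one saddle point to think about. How high does it stand above the two molecules? Does that height change with the kind of energy, and with the method?

We need a convention for the answer. The level is ωB97M-V/def2-TZVP//B3LYP-D3(BJ)/def2-SVP in the gas phase, the energies are given in electronic energy and a barrier is counted from the separated molecules, unless something else is named. On that footing, the calculation places the step at a barrier of 20.3 kcal/mol at ωB97M-V/def2-TZVP//B3LYP-D3(BJ)/def2-SVP in the gas phase, in electronic energy, above the separated molecules.

Now go through the kinds of energy, one at a time. Zero-point energy comes in with a barrier of 20.8 kcal/mol at ωB97M-V/def2-TZVP//B3LYP-D3(BJ)/def2-SVP in the gas phase, in electronic energy with zero-point energy, above the separated molecules. Enthalpy is the next kind, and it stands at a barrier of 20.4 kcal/mol at ωB97M-V/def2-TZVP//B3LYP-D3(BJ)/def2-SVP in the gas phase, in enthalpy, above the separated molecules. Free energy is the next stop, where the computed value is a barrier of 31.6 kcal/mol at ωB97M-V/def2-TZVP//B3LYP-D3(BJ)/def2-SVP in the gas phase, in free energy (harmonic, 1 atm), above the separated molecules. Treating the low modes after Grimme brings a barrier of 32.3 kcal/mol at ωB97M-V/def2-TZVP//B3LYP-D3(BJ)/def2-SVP in the gas phase, in free energy (low modes after Grimme, 1 atm), above the separated molecules.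

One choice remains for a free energy. A standard state is the agreed concentration of each dissolved species to which a free energy refers. With the molar standard state, the harmonic treatment comes to a barrier of 29.7 kcal/mol at ωB97M-V/def2-TZVP//B3LYP-D3(BJ)/def2-SVP in the gas phase, in free energy (harmonic, 1 M), above the separated molecules. The low modes after Grimme then come to a barrier of 30.4 kcal/mol at ωB97M-V/def2-TZVP//B3LYP-D3(BJ)/def2-SVP in the gas phase, in free energy (low modes after Grimme, 1 M), above the separated molecules.

What happens when the geometries stay and the method changes?

The barrier in electronic energy above the separated molecules in the gas phase, always with the saddle point and the minima on both sides as optimised at B3LYP-D3(BJ)/def2-SVP, comes to 14.0 kcal/mol at B3LYP-D3(BJ)/def2-SVP, 16.4 kcal/mol at B3LYP-D3(BJ)/def2-TZVP, 17.9 kcal/mol at M06-2X/6-31G(d), 20.3 kcal/mol at M06-2X/def2-TZVP and 20.3 kcal/mol at ωB97M-V/def2-TZVP. Take the level of the geometries as the reference for each comparison. First, set against B3LYP-D3(BJ)/def2-SVP, B3LYP-D3(BJ)/def2-TZVP//B3LYP-D3(BJ)/def2-SVP raises the barrier, counted from the separated molecules, by 2.4 kcal/mol; both barriers are in electronic energy in the gas phase. Next, set against B3LYP-D3(BJ)/def2-SVP, M06-2X/6-31G(d)//B3LYP-D3(BJ)/def2-SVP raises the barrier, counted from the separated molecules, by 3.9 kcal/mol; both barriers are in electronic energy in the gas phase. Finally, set against B3LYP-D3(BJ)/def2-SVP, M06-2X/def2-TZVP//B3LYP-D3(BJ)/def2-SVP raises the barrier, counted from the separated molecules, by 6.3 kcal/mol; both barriers are in electronic energy in the gas phase.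

And where does the step lead? The step has a reaction energy of -68.4 kcal/mol at B3LYP-D3(BJ)/def2-SVP in the gas phase, in electronic energy, between the minima at the two ends of the path. The step also has a reaction energy of -68.8 kcal/mol at ωB97M-V/def2-TZVP//B3LYP-D3(BJ)/def2-SVP in the gas phase, in electronic energy, between the minima at the two ends of the path.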